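Let us begin with the bonds. In `C[C@H:1]1[C:2](=O)[O:8][C@@H:3]1N` two ring bonds have to go: C3-C1 breaks and C2-O8 breaks. What holds the ring as drawn? C1, C2, O8 and C3, each joined to the next, with a methyl group on C1, a carbonyl oxygen on C2 and an amino group on C3. Cut those two bonds and you are left with two fragments. C1 stays with C2, and C1-C2 rises to a double bond, which gives `C[CH:1]=[C:2]=O`. C3 stays with O8, and C3-O8 rises to a double bond, which gives `N[CH:3]=[O:8]`. At the saddle point the reacting atoms form a ring of four atoms.

Now you need an energy, and an energy needs a convention: what follows is electronic energy at B3LYP-D3(BJ)/def2-SVP in the gas phase wherever nothing else is named, with each barrier counted from the minimum at the reactant end of the path. The saddle point and the minima on both sides of it were optimised at that level, and every other level you will hear is a single point on those structures.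

How high is the climb out of the reactant? The calculation gives a barrier of 38.6 kcal/mol in electronic energy above the minimum at the reactant end of the path at B3LYP-D3(BJ)/def2-SVP in the gas phase. And where does the path end? It gives a reaction energy of 12.8 kcal/mol in electronic energy between the minima at the two ends of the path at B3LYP-D3(BJ)/def2-SVP in the gas phase.

What happens to these numbers when you change the level? Take the functionals one after another, starting with the same functional stripped of its dispersion term. For the climb you then find a barrier of 38.5 kcal/mol in electronic energy above the minimum at the reactant end of the path at B3LYP/def2-SVP//B3LYP-D3(BJ)/def2-SVP in the gas phase. As for the term itself, at B3LYP-D3(BJ)/def2-SVP, in electronic energy, the D3(BJ) dispersion term moves the barrier, counted from the minimum at the reactant end of the path, by 0.1 kcal/mol, which counts as about the same. Between the two ends the calculation gives a reaction energy of 10.8 kcal/mol in electronic energy between the minima at the two ends of the path at B3LYP/def2-SVP//B3LYP-D3(BJ)/def2-SVP in the gas phase.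

Next comes another functional with another basis set. Here the calculation gives a barrier of 42.6 kcal/mol in electronic energy above the minimum at the reactant end of the path at M06-2X/def2-TZVP//B3LYP-D3(BJ)/def2-SVP in the gas phase. Against the geometry's own level, going from B3LYP-D3(BJ)/def2-SVP to M06-2X/def2-TZVP//B3LYP-D3(BJ)/def2-SVP, in electronic energy in the gas phase, raises the barrier, counted from the minimum at the reactant end of the path, by 4.0 kcal/mol. For the two ends you get a reaction energy of 14.2 kcal/mol in electronic energy between the minima at the two ends of the path at M06-2X/def2-TZVP//B3LYP-D3(BJ)/def2-SVP in the gas phase.

One level remains, with that same basis set. What does it make of the climb? It gives a barrier of 44.3 kcal/mol in electronic energy above the minimum at the reactant end of the path at ωB97M-V/def2-TZVP//B3LYP-D3(BJ)/def2-SVP in the gas phase. The ends of the path come with a reaction energy of 16.1 kcal/mol in electronic energy between the minima at the two ends of the path at ωB97M-V/def2-TZVP//B3LYP-D3(BJ)/def2-SVP in the gas phase. And the shift of the barrier against the geometry's own level? You see that going from B3LYP-D3(BJ)/def2-SVP to ωB97M-V/def2-TZVP//B3LYP-D3(BJ)/def2-SVP, in electronic energy in the gas phase, raises the barrier, counted from the minimum at the reactant end of the path, by 5.7 kcal/mol.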